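Look at the two molecules as drawn before you think about any energy. The azide `C[N:8]=[N+:9]=[N-:1]` carries a methyl group on N8, while N1 is its free end with the formal negative charge. The enal `C/[CH:7]=[CH:5]/C=O` has a methyl group on C7 and the aldehyde group on C5. Which bonds have to be made? N8-C7 forms and N1-C5 forms, and the product `C[N:8]1[N:9]=[N:1][C@H:5](C=O)[C@H:7]1C` holds a ring of five atoms. At the saddle point the reacting atoms form a ring of five atoms too, and the aldehyde's carbonyl group is s-cis to the reacting C5-C7 double bond.

What would you say about the height of the climb with no computer at hand? The forecaster reasoned that the azide's free end attacks the carbon next to the aldehyde group, and it reasoned that this group should ease the addition relative to a plain alkene. It thought that azide additions to simple alkenes are slow by nature, and it expected an electronic barrier somewhat under the free-energy one. For the reaction energy, the forecaster argued that two pi bonds become two sigma bonds and that the azide gives up its dipolar character. The ring should therefore lie below the starting molecules, with lost conjugation expected to limit the release.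

Now a convention: energies are given in electronic energy at ωB97M-V/def2-TZVP//B3LYP-D3(BJ)/def2-SVP in the gas phase, unless something else is named, and a barrier is counted from the separated molecules. For this saddle point the calculation gives a 16.2 kcal/mol barrier in electronic energy above the separated molecules at ωB97M-V/def2-TZVP//B3LYP-D3(BJ)/def2-SVP in the gas phase. On the height of the climb, the blind forecast of 19.0 kcal/mol for the barrier in electronic energy above the separated molecules at ωB97M-V/def2-TZVP//B3LYP-D3(BJ)/def2-SVP in the gas phase lies 2.8 kcal/mol over the calculated value. The ring closure comes with a -27.9 kcal/mol reaction energy in electronic energy between the separate, relaxed molecules of the two sides at ωB97M-V/def2-TZVP//B3LYP-D3(BJ)/def2-SVP in the gas phase. The blind forecast of -20.0 kcal/mol for the reaction energy in electronic energy between the separate, relaxed molecules of the two sides at ωB97M-V/def2-TZVP//B3LYP-D3(BJ)/def2-SVP in the gas phase lies 7.9 kcal/mol over the calculated value.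

Is that one barrier the only number you can quote for this saddle point? Keep the geometries and change the level: with the saddle point and the minima on both sides kept as optimised at B3LYP-D3(BJ)/def2-SVP, the barrier in electronic energy above the separated molecules in the gas phase comes to 10.7 kcal/mol at B3LYP-D3(BJ)/def2-SVP, 18.3 kcal/mol at M06-2X/def2-TZVP, 10.1 kcal/mol at PBE0-D3(BJ)/def2-SVP, 18.8 kcal/mol at ωB97X-D/def2-TZVP and 16.2 kcal/mol at ωB97M-V/def2-TZVP. Take the shifts one at a time: going from B3LYP-D3(BJ)/def2-SVP to PBE0-D3(BJ)/def2-SVP//B3LYP-D3(BJ)/def2-SVP, in electronic energy in the gas phase, moves the barrier, counted from the separated molecules, by 0.6 kcal/mol, which counts as about the same. Next, going from B3LYP-D3(BJ)/def2-SVP to M06-2X/def2-TZVP//B3LYP-D3(BJ)/def2-SVP, in electronic energy in the gas phase, raises the barrier, counted from the separated molecules, by 7.6 kcal/mol. And finally, going from B3LYP-D3(BJ)/def2-SVP to ωB97X-D/def2-TZVP//B3LYP-D3(BJ)/def2-SVP, in electronic energy in the gas phase, raises the barrier, counted from the separated molecules, by 8.1 kcal/mol.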